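Student: How close can someone come to this barrier and these bond lengths from the structures alone?

Tutor: Let us begin with what the forecaster had in front of it. It saw the drawn structures and the bonds that change, and it saw no number from the calculation. The reaction as drawn is `[C@H](CSc1cccc([c:6]1[O-:8])C(=O)N)(C)CN[C@@H]1COc2ccccc2SC1.[CH3:7][Cl:3]>>[C@H](CN[C@@H]1COc2ccccc2SC1)(CSc1[c:6]([O:8][CH3:7])c(ccc1)C(N)=O)C.[Cl-:3]`. The substrate carries the oxygen anion O8 on ring carbon C6, and the chloromethane offers the methyl carbon C7 bound to Cl3. O8-C7 forms and C7-Cl3 breaks, and Cl3 leaves as chloride. What happens here is an SN2 attack on an alkyl halide by an aryloxide.

Now take the forecaster's reasoning. The forecaster pictured O8 attacking C7 from the back side as chloride departed. It reasoned that the anion and the chloromethane should first fall into an ion-dipole well. The forecaster argued that the barrier should then be the difference between that well's stabilisation and the climb from the well to the saddle point. The forecaster thought O8 a weak nucleophile for an anion. It reasoned that the ring should spread the charge of O8, and that the ortho carboxamide should pull further charge away. The amide nitrogen was thought to reach toward O8, and that contact should make O8 less reactive. The forecaster concluded that the saddle point should lie above the separate molecules.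

For the lengths, the forecaster reasoned that the step should release energy, but not so strongly that the saddle point would be very early. It expected a stretched C7-Cl3 bond and an O8-C7 distance beyond a normal ether bond.

Now we can turn to the calculation. Structures and energies were computed with a neural network potential named OrbMol v2. Throughout, values are gas-phase electronic energy, counted from the isolated molecules, if nothing else is said.

The height of the saddle point is the first question. The calculation shows a 15.6 kcal/mol barrier. The blind guess of 6.0 kcal/mol for the barrier came out 9.6 kcal/mol too low. The path started from one initial conformer.

Now look at the geometry around C7. The saddle point shows O8-C7-Cl3 at 176° in the transition state. For the bonds themselves we need one convention: GFN2-xTB supplied the Wiberg bond orders and the charges. The saddle point carries a bond order of 0.48 for O8-C7 in the transition structure, a bond order of 0.37 for C7-Cl3 and a bond order of 1.22 for C6-O8. Charge has moved between the partners as well: the substrate has given up charge at the saddle point, and the chloromethane has taken up charge at the saddle point.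

The forming bond is the next question. The product has an O8-C7 distance of 1.45 Å at the product end, and the saddle point shows O8-C7 at 1.87 Å in the transition structure. The guess of 2.00 Å for O8-C7 proved 0.13 Å too long.

That leaves the breaking bond. The reactant has a C7-Cl3 separation of 1.80 Å at the path's reactant end, and the saddle point has C7-Cl3 at 2.40 Å in the transition state. The guess of 2.15 Å for C7-Cl3 proved 0.25 Å too short. The potential aims to copy ωB97M-V/def2-TZVPD.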